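The forecaster could see the drawing of the step, the bonds that change, the level and the medium; it could see no number from the calculation. The step as drawn is `C[C:2](=O)[O:1]/[CH:3]=[C:7](/c1ccncc1)[C:8](C)=[O:6]>>C[C:2](=O)[O:6]/[C:8](C)=[C:7](/c1ccncc1)[CH:3]=[O:1]`.

What do the structures say by themselves? On the left, an acetyl group stands on O1, and O1 stands on C3, one end of a carbon-carbon double bond to C7. C7 bears the pyridine ring and also C8, and C8 holds a methyl group and a double bond to O6. O6-C2 forms and O1-C2 breaks, so the acetyl carbon C2 passes from one oxygen to the other. C3-O1 rises to a double bond and C7-C3 drops to a single bond. C8-C7 rises to a double bond and O6-C8 drops to a single bond. The drawn product has an aldehyde carbon at C3 and the acetyl group on O6.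

As drawn, from left to right, this step is a 1,5-shift of an acyl group between the two oxygens of an enol ester of a 1,3-dicarbonyl compound.

How high should the climb be? The forecaster pictured the acyl carbon passing through a nearly tetrahedral geometry between the two oxygens. The forecaster expected the two ends of the path to lie close in energy. The forecaster argued that the pyridine ring on C7 would act in opposite ways, so its net effect on the barrier should stay small. The forecaster reasoned that the shift would have to give up part of the carbonyl conjugation, and that this sacrifice should fix the height of the barrier.

What should the transition state look like? With two similar oxygens and two ends close in energy, the transition state should be nearly symmetric. The forecaster pictured the acyl carbon roughly equidistant from O1 and O6. O1-C2 would be stretched, and O6-C2 should be a little shorter. The forecaster concluded that the saddle point would stand centrally along the path.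

Now to the energies of the calculation. Energies are given in electronic energy at ωB97X-D/def2-TZVP//B3LYP-D3(BJ)/def2-SVP in the gas phase, unless something else is named, and a barrier is counted from the minimum at the reactant end of the path. The balance of the whole step comes to a 0.1 kcal/mol reaction energy in electronic energy between the minima at the two ends of the path at ωB97X-D/def2-TZVP//B3LYP-D3(BJ)/def2-SVP in the gas phase. The path runs in one stage. For the climb itself, the calculation finds a barrier in electronic energy above the minimum at the reactant end of the path at ωB97X-D/def2-TZVP//B3LYP-D3(BJ)/def2-SVP in the gas phase that comes to 15.5 kcal/mol. The blind forecast of 31.0 kcal/mol for the barrier in electronic energy above the minimum at the reactant end of the path at ωB97X-D/def2-TZVP//B3LYP-D3(BJ)/def2-SVP in the gas phase came out 15.5 kcal/mol too high.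

What of the two bonds in exchange? The bond to the departing oxygen opens the story with O1-C2 measuring 1.39 Å at the reactant end of the path. The optimised saddle point has O1-C2 measuring 1.77 Å at the transition state. The forecast of 2.00 Å for O1-C2 came out 0.23 Å too long.

The bond to the receiving oxygen is read from the other end of the path, where the computed structure has O6-C2 measuring 1.38 Å at the product end of the path. The saddle point has O6-C2 measuring 1.75 Å at the transition state. The forecast of 1.95 Å for O6-C2 came out 0.20 Å too long.

How is the charge shared out along the way? The bond orders are of Wiberg's kind, in the IAO basis and the charges are IAO charges, at B3LYP-D3(BJ)/def2-SVP. The two oxygens start with a charge of -0.42 e on O6 at the reactant end of the path and a charge of -0.32 e on O1. The same two oxygens then carry a charge of -0.39 e on O6 at the transition state and a charge of -0.37 e on O1. The acyl carbon goes from a charge of 0.54 e on C2 at the reactant end of the path to a charge of 0.55 e on C2 at the transition state.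

Where do the bonds stand at the top of the climb? The two bonds to the acyl carbon show O6-C2 with a bond order of 0.46 and O1-C2 with a bond order of 0.44. In the chain that links the two oxygens, the calculation has C3-O1 with a bond order of 1.46 and C7-C3 with a bond order of 1.35. The other side of that chain shows C8-C7 with a bond order of 1.29 and O6-C8 with a bond order of 1.42.

How far along the path does that place the saddle point? O6-C2 has made 46% of its change in bond order, and O1-C2 has made 54% of its change in bond order. The two forming and breaking bonds have made 50% of their change in bond order on average, with a synchronicity of 0.92 at the transition state. The blind forecast that the transition state would be central holds: the saddle point is central.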